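A: Start with what is drawn. `COc1cccc([C@@:5]2(C)[CH:2]=[CH:4][CH2:3][S:1]2(=O)=O)c1` holds a five-membered ring in which a sulfur bearing two oxygens is bonded to two carbons. C5 carries a methyl group and a meta-methoxyphenyl group and has no hydrogen. C3, on the other side of S1, is a plain methylene. Between them, a ring double bond joins C2 and C4, and each of these two carbons has one hydrogen.

B: The two carbons on sulfur are plainly different, then. What has to change?

A: Sulfur leaves with both its oxygens as `O=[S:1]=O`. C5-S1 breaks and C3-S1 breaks. C5-C2 rises to a double bond, C4-C3 rises to a double bond, and C2-C4 drops to a single bond. Written out, the change is `COc1cccc([C@@:5]2(C)[CH:2]=[CH:4][CH2:3][S:1]2(=O)=O)c1>>COc1cccc(/[C:5](C)=[CH:2]\[CH:4]=[CH2:3])c1.O=[S:1]=O`.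

B: Does any bond form between atoms that were apart?

A: None does. C5-C2, C4-C3 and C2-C4 all lie in the ring already. C3 becomes the methylene end of the new diene, and C5 becomes the end that holds the methyl and aryl groups.

B: Then where is the fork? Both paths break the same two bonds.

A: They go by the name of the double bond between C5 and C2. The Z-alkene path ends in `C=C/C=C(/C)c1cccc(OC)c1`. The E-alkene path ends in `C=C/C=C(\C)c1cccc(OC)c1`, and its full equation is `COc1cccc([C@@:5]2(C)[CH:2]=[CH:4][CH2:3][S:1]2(=O)=O)c1>>COc1cccc(/[C:5](C)=[CH:2]/[CH:4]=[CH2:3])c1.O=[S:1]=O`. Each starts from the same ring and each releases the same sulfur fragment.

B: Three things stay open. How far have C5-S1 and C3-S1 come at each transition state? How high is each barrier? And what tells the two transition states apart?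

A: Take the transition states as the opening question. The bond orders are of Wiberg's kind, in the IAO basis, at B3LYP-D3(BJ)/def2-SVP. The transition state is central in both paths. On the two breaking bonds, the two paths are about the same in the mean share of their change in bond order that the two breaking bonds have made, the share of its change in bond order that C5-S1 has made and the share of its change in bond order that C3-S1 has made, all at the transition state.

B: Now the heights. What does the calculation give for each path, counted from the shared ring?

A: Energies are given in electronic energy at ωB97M-V/def2-TZVP//B3LYP-D3(BJ)/def2-SVP in the gas phase, unless something else is named, and a barrier is counted from the reactant at its lowest located minimum. Setting the Z-alkene path beside the E-alkene path, going from the E-alkene path to the Z-alkene path lowers the barrier in electronic energy above the reactant at its lowest located minimum at ωB97M-V/def2-TZVP//B3LYP-D3(BJ)/def2-SVP in the gas phase by 1.6 kcal/mol, from 33.7 kcal/mol to 32.1 kcal/mol. That brings us to the verdict of the two computed paths: the Z-alkene path is favoured over the E-alkene path, of the paths computed.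

B: What quantity at the two transition states tells them apart?

A: Look at how evenly the two paths go about their change. On that measure, the synchronicity at the E-alkene transition state, 0.91, is larger than that at the Z-alkene transition state, 0.84.

B: And the far side of each path? Each ends in a diene plus the sulfur fragment, and the two dienes carry the same groups. How do the two reaction energies stand?

A: The separated products answer that: the reaction energy in electronic energy between the separate, relaxed molecules of the two sides at ωB97M-V/def2-TZVP//B3LYP-D3(BJ)/def2-SVP in the gas phase on the E-alkene path, 14.8 kcal/mol, and that on the Z-alkene path, 14.3 kcal/mol, are about the same.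

B: One last question on the barriers. Is there a second pair of numbers to set beside the first?

A: Set side by side, the barrier in electronic energy above the reactant at its lowest located minimum at B3LYP-D3(BJ)/def2-SVP in the gas phase on the E-alkene path, 20.2 kcal/mol, is higher than that on the Z-alkene path, 18.5 kcal/mol.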